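`O=[C:6]1[C@H]2[N:4]([CH2:8]1)[CH2:2]2`

Student: If I quote a barrier for this hydrogen shift, how much does the number depend on the level at which I take it?

Tutor: Look at the ring of five atoms in which the bonds change at the saddle point: C6, C8, N4, C2 and H2. The reactant `O=[C:6]1[C@H]2[N:4]([CH2:8]1)[CH2:2]2` is bicyclic. The carbonyl carbon C6 is bonded to the methylene carbon C8, C8 is bonded to N4, and N4 is bonded to C2, which carries H2. The product is `O=[CH:6][C@H]1[N+:4]([CH2-:8])=[CH:2]1`. Reading one structure against the other gives the changes. C6-C8 breaks, and that opens the ring holding the carbonyl group. C2-H2 breaks and C6-H2 forms, so the hydrogen ends on the carbonyl carbon, which becomes an aldehyde carbon. The three-membered ring with N4 and C2 stays closed. In the drawn product N4 bears a formal positive charge and C8, now a terminal methylene attached only to N4, bears a formal negative charge.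

Two bonds are given up, one is made, and charges appear in the drawing. How high is the climb to such a saddle point? Where does the product lie against the reactant? And how do the two numbers move when the level changes while the structures stay as they were optimised?

To speak of energies we need a convention: barriers are counted from the minimum at the reactant end of the path; unless something else is named they are given in electronic energy, in the gas phase, at B3LYP-D3(BJ)/def2-SVP. For the product side the calculation gives a reaction energy of 35.7 kcal/mol in electronic energy between the minima at the two ends of the path at B3LYP-D3(BJ)/def2-SVP in the gas phase.

Now your question proper, taking all four levels side by side: keeping the structures of the saddle point and of the minima on both sides as B3LYP-D3(BJ)/def2-SVP gave them, the barrier in electronic energy above the minimum at the reactant end of the path in the gas phase is 81.3 kcal/mol at B3LYP-D3(BJ)/def2-SVP, 81.4 kcal/mol at B3LYP/def2-SVP, 87.3 kcal/mol at M06-2X/def2-TZVP and 87.5 kcal/mol at ωB97M-V/def2-TZVP.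

Go through them one by one. We begin with the level that differs from the geometry's own in the dispersion term alone: set against B3LYP-D3(BJ)/def2-SVP, B3LYP/def2-SVP//B3LYP-D3(BJ)/def2-SVP moves the barrier, counted from the minimum at the reactant end of the path, by 0.1 kcal/mol, which counts as about the same, both in electronic energy in the gas phase. For the product side, this single point yields a reaction energy of 35.4 kcal/mol in electronic energy between the minima at the two ends of the path at B3LYP/def2-SVP//B3LYP-D3(BJ)/def2-SVP in the gas phase.

Next come the two levels with the triple-zeta basis set. For one of them, set against B3LYP-D3(BJ)/def2-SVP, M06-2X/def2-TZVP//B3LYP-D3(BJ)/def2-SVP raises the barrier, counted from the minimum at the reactant end of the path, by 6.0 kcal/mol, both in electronic energy in the gas phase. Its companion number for the product side is a reaction energy of 42.2 kcal/mol in electronic energy between the minima at the two ends of the path at M06-2X/def2-TZVP//B3LYP-D3(BJ)/def2-SVP in the gas phase.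

For the other, set against B3LYP-D3(BJ)/def2-SVP, ωB97M-V/def2-TZVP//B3LYP-D3(BJ)/def2-SVP raises the barrier, counted from the minimum at the reactant end of the path, by 6.2 kcal/mol, both in electronic energy in the gas phase. On the product side the calculation gives a reaction energy of 46.2 kcal/mol in electronic energy between the minima at the two ends of the path at ωB97M-V/def2-TZVP//B3LYP-D3(BJ)/def2-SVP in the gas phase.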